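`Cl[c:3]1o[cH:9][cH:1][cH:2]1.CN(C)C(=O)[CH:5]=[CH2:6]`

Two bonds have to be made here: C3-C6 forms and C9-C5 forms. No bond is broken outright. The partners are the chlorofuran `Cl[c:3]1o[cH:9][cH:1][cH:2]1` and the acrylamide `CN(C)C(=O)[CH:5]=[CH2:6]`, and the product is the oxygen-bridged bicycle `CN(C)C(=O)[C@@H:5]1[C@H:9]2O[C@:3](Cl)([CH:2]=[CH:1]2)[CH2:6]1`.

Reading the drawings, C3 is the furan carbon that carries the chlorine, and C9 is the ring carbon on the other side of the oxygen. C6 is the methylene end of the alkene, and C5 is the alkene carbon that bears the dimethylamide group. In the same step C3-C2 drops to a single bond, C1-C9 drops to a single bond and C6-C5 drops to a single bond, while C2-C1 rises to a double bond. The chlorine ends up on a bridgehead, next to the bridging oxygen.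

At the saddle point the reacting atoms form a ring of six atoms, and the approach located is the endo one, with the acrylamide s-cis. The saddle point and the minima on both sides were optimised at B3LYP-D3(BJ)/def2-SVP; every other level is a single point on those structures.

How high is the climb to this saddle point, and what does the product give back? On conventions, what follows is electronic energy at B3LYP-D3(BJ)/def2-SVP in the gas phase wherever nothing else is named, with each barrier counted from the separated molecules. The search for the saddle point ends with a barrier of 13.1 kcal/mol in electronic energy above the separated molecules at B3LYP-D3(BJ)/def2-SVP in the gas phase. For the whole step the calculation finds a reaction energy in electronic energy between the separate, relaxed molecules of the two sides at B3LYP-D3(BJ)/def2-SVP in the gas phase that comes to -14.7 kcal/mol.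

What does a chemist read if the same step is quoted at another level? I start with the level whose name lacks the dispersion term and carries a different basis set. It yields a barrier of 22.2 kcal/mol in electronic energy above the separated molecules at B3LYP/6-31G(d)//B3LYP-D3(BJ)/def2-SVP in the gas phase. Set against the geometry's own level, going from B3LYP-D3(BJ)/def2-SVP to B3LYP/6-31G(d)//B3LYP-D3(BJ)/def2-SVP, in electronic energy in the gas phase, raises the barrier, counted from the separated molecules, by 9.0 kcal/mol. The product side comes with a reaction energy in electronic energy between the separate, relaxed molecules of the two sides at B3LYP/6-31G(d)//B3LYP-D3(BJ)/def2-SVP in the gas phase that comes to -8.1 kcal/mol.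

Next, the name of the geometry's own level with the triple-zeta basis set in place. Here the single points return a barrier of 17.3 kcal/mol in electronic energy above the separated molecules at B3LYP-D3(BJ)/def2-TZVP//B3LYP-D3(BJ)/def2-SVP in the gas phase. As a difference, going from B3LYP-D3(BJ)/def2-SVP to B3LYP-D3(BJ)/def2-TZVP//B3LYP-D3(BJ)/def2-SVP, in electronic energy in the gas phase, raises the barrier, counted from the separated molecules, by 4.1 kcal/mol. Alongside it stands a reaction energy in electronic energy between the separate, relaxed molecules of the two sides at B3LYP-D3(BJ)/def2-TZVP//B3LYP-D3(BJ)/def2-SVP in the gas phase that comes to -9.9 kcal/mol.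

Then the two remaining names. One of them has a barrier of 13.1 kcal/mol in electronic energy above the separated molecules at PBE0-D3(BJ)/def2-TZVP//B3LYP-D3(BJ)/def2-SVP in the gas phase, paired with a reaction energy in electronic energy between the separate, relaxed molecules of the two sides at PBE0-D3(BJ)/def2-TZVP//B3LYP-D3(BJ)/def2-SVP in the gas phase that comes to -19.9 kcal/mol. In terms of the shift, going from B3LYP-D3(BJ)/def2-SVP to PBE0-D3(BJ)/def2-TZVP//B3LYP-D3(BJ)/def2-SVP, in electronic energy in the gas phase, moves the barrier, counted from the separated molecules, by 0.0 kcal/mol, which counts as about the same. The other has a barrier of 13.6 kcal/mol in electronic energy above the separated molecules at M06-2X/6-31G(d)//B3LYP-D3(BJ)/def2-SVP in the gas phase, paired with a reaction energy in electronic energy between the separate, relaxed molecules of the two sides at M06-2X/6-31G(d)//B3LYP-D3(BJ)/def2-SVP in the gas phase that comes to -21.9 kcal/mol. For this level, going from B3LYP-D3(BJ)/def2-SVP to M06-2X/6-31G(d)//B3LYP-D3(BJ)/def2-SVP, in electronic energy in the gas phase, moves the barrier, counted from the separated molecules, by 0.5 kcal/mol, which counts as about the same.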